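`C[CH:6]=[C:9]=O.CCO[CH:4]=[CH2:7]`

Notes to self on the ketene plus enol ether step. Bonds that have to be made: C6-C7 forms and C9-C4 forms. Nothing is marked as breaking. As drawn, C6-C9 drops to a single bond and C4-C7 drops to a single bond.

Whole reaction with labels: `C[CH:6]=[C:9]=O.CCO[CH:4]=[CH2:7]>>CCO[C@@H:4]1[C:9](=O)[C@@H:6](C)[CH2:7]1`. In `C[CH:6]=[C:9]=O` C6 carries the methyl group and C9 is the carbonyl carbon of the cumulated system. In `CCO[CH:4]=[CH2:7]` C4 carries the ethoxy group and C7 is the methylene end. The carbonyl carbon joins the carbon that bears the ethoxy group, and the methyl-bearing carbon joins the methylene end. The product `CCO[C@H]1C[C@H](C)C1=O` is a ring of four carbon atoms, a cyclobutanone, with the ethoxy group and the methyl group on the two carbons flanking the carbonyl carbon.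

All structures (saddle point, both reactants, product) were optimised at B3LYP-D3(BJ)/def2-SVP in the gas phase. Every other level is a single point on those structures.

Questions to keep open while reading on. How high is the barrier at the level of the geometries? What does each other level give for the same saddle point? What does each give for the reaction energy? By how much does each barrier differ from the starting value?

Convention before any energy: barriers are counted from the separated molecules; unless something else is named they are given in electronic energy, in the gas phase, at B3LYP-D3(BJ)/def2-SVP.

Barriers. The optimisation level itself yields a barrier in electronic energy above the separated molecules at B3LYP-D3(BJ)/def2-SVP in the gas phase that comes to 23.6 kcal/mol. Next in line comes a barrier in electronic energy above the separated molecules at B3LYP-D3(BJ)/def2-TZVP//B3LYP-D3(BJ)/def2-SVP in the gas phase that comes to 27.1 kcal/mol. Then there is a barrier in electronic energy above the separated molecules at M06-2X/def2-TZVP//B3LYP-D3(BJ)/def2-SVP in the gas phase that comes to 28.7 kcal/mol. After that I have a barrier in electronic energy above the separated molecules at ωB97M-V/def2-TZVP//B3LYP-D3(BJ)/def2-SVP in the gas phase that comes to 28.4 kcal/mol. To close the set, the calculation gives a barrier in electronic energy above the separated molecules at ωB97X-D/6-311+G(d,p)//B3LYP-D3(BJ)/def2-SVP in the gas phase that comes to 26.8 kcal/mol.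

Reaction energies, same order of levels. For the ring closure the starting entry is a -22.7 kcal/mol reaction energy in electronic energy between the separate, relaxed molecules of the two sides at B3LYP-D3(BJ)/def2-SVP in the gas phase. Beside it stands a -16.4 kcal/mol reaction energy in electronic energy between the separate, relaxed molecules of the two sides at B3LYP-D3(BJ)/def2-TZVP//B3LYP-D3(BJ)/def2-SVP in the gas phase. The third entry is a -20.2 kcal/mol reaction energy in electronic energy between the separate, relaxed molecules of the two sides at M06-2X/def2-TZVP//B3LYP-D3(BJ)/def2-SVP in the gas phase. The fourth is a -23.2 kcal/mol reaction energy in electronic energy between the separate, relaxed molecules of the two sides at ωB97M-V/def2-TZVP//B3LYP-D3(BJ)/def2-SVP in the gas phase. The fifth is a -25.0 kcal/mol reaction energy in electronic energy between the separate, relaxed molecules of the two sides at ωB97X-D/6-311+G(d,p)//B3LYP-D3(BJ)/def2-SVP in the gas phase.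

Now the shifts against the level of the geometries, same order again. In electronic energy in the gas phase, the change from B3LYP-D3(BJ)/def2-SVP to B3LYP-D3(BJ)/def2-TZVP//B3LYP-D3(BJ)/def2-SVP raises the barrier, counted from the separated molecules, by 3.5 kcal/mol. In electronic energy in the gas phase, the change from B3LYP-D3(BJ)/def2-SVP to M06-2X/def2-TZVP//B3LYP-D3(BJ)/def2-SVP raises the barrier, counted from the separated molecules, by 5.2 kcal/mol. In electronic energy in the gas phase, the change from B3LYP-D3(BJ)/def2-SVP to ωB97M-V/def2-TZVP//B3LYP-D3(BJ)/def2-SVP raises the barrier, counted from the separated molecules, by 4.9 kcal/mol. In electronic energy in the gas phase, the change from B3LYP-D3(BJ)/def2-SVP to ωB97X-D/6-311+G(d,p)//B3LYP-D3(BJ)/def2-SVP raises the barrier, counted from the separated molecules, by 3.2 kcal/mol.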